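`O=c1o[cH:7][c:8](-c2ccccc2)[cH:3][cH:5]1.CS[C:1]#[CH:9]>>CS[C:1]1=[CH:9][C@@H:7]2OC(=O)[C@H:5]1[CH:3]=[C:8]2c1ccccc1`

`O=c1o[cH:7][c:8](-c2ccccc2)[cH:3][cH:5]1.FC(F)(F)[C:1]#[CH:9]>>O=C1O[C@@H:7]2[C:8](c3ccccc3)=[CH:3][C@H:5]1[C:1](C(F)(F)F)=[CH:9]2`

Read from left to right, both reactions drawn here are of one class: each is a Diels-Alder reaction of a 2-pyrone with an alkyne.

The methylthio member and the trifluoromethyl member start from the same pyrone, a six-membered ring of five carbon atoms and one oxygen atom. The ring oxygen is bonded to C7 and to the carbonyl carbon, and the carbonyl carbon is also bonded to C5. A phenyl group stands on C8, between C7 and C3. The diene unit of the ring runs through C5, C3, C8 and C7, and its two ends are C5 and C7. The partner in each member is a terminal alkyne, with a hydrogen on C9.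

Two bonds form in both reactions, C5-C1 and C7-C9, and no bond breaks. C5-C3 drops to a single bond, C8-C7 drops to a single bond, and C3-C8 rises to a double bond. C1-C9, a triple bond in the alkyne, stands as a double bond in the product.

The changed group sits on C1, an atom of the new bond C5-C1. In the methylthio member it is a methylthio group, attached through sulfur; in the trifluoromethyl member it is a trifluoromethyl group, attached through carbon. Each product is a bicyclic lactone with C5 and C7 as bridgeheads. The bridges between them are C1-C9, C3-C8 and the ester unit of carbonyl carbon and ring oxygen.

A gap is called only where it is larger than 1.0 kcal/mol; both members' barriers are counted from the separated molecules; both levels are asked on one set of geometries, optimised at B3LYP-D3(BJ)/def2-SVP; all barriers here are electronic energies in the gas phase. For the methylthio member the barrier at B3LYP-D3(BJ)/def2-SVP is 13.4 kcal/mol, for the trifluoromethyl member it is 14.9 kcal/mol; between the two lies a gap of 1.5 kcal/mol, the methylthio member being the lower. The methylthio member comes to a barrier of 22.3 kcal/mol at ωB97M-V/def2-TZVP, the trifluoromethyl member to one of 19.4 kcal/mol; the trifluoromethyl member's is the lower by 2.9 kcal/mol. The change from B3LYP-D3(BJ)/def2-SVP to ωB97M-V/def2-TZVP moves the methylthio member's barrier by +8.9 kcal/mol and the trifluoromethyl member's by +4.5 kcal/mol; the gap, the trifluoromethyl member's barrier less the methylthio member's, goes from +1.5 kcal/mol to -2.9 kcal/mol: a move of 4.4 kcal/mol. For the 533 pairs counted in this class, which 315 reactions make up, barriers move by 4.6 kcal/mol in the median, gaps by 0.6 kcal/mol, each taken without its sign; in eight of ten pairs the gap moves by 1.4 kcal/mol at most; where the gap is called at B3LYP-D3(BJ)/def2-SVP, in 344 pairs, the order holds at ωB97M-V/def2-TZVP in 251, turns in 14 and is too close to call in 79; this pair is one of those counted. For a further pair of this class, take the gap at B3LYP-D3(BJ)/def2-SVP as the estimate of the gap at ωB97M-V/def2-TZVP, usually to within 1.4 kcal/mol; a barrier by itself moves by 4.6 kcal/mol in the median, at least twice as far as a gap (0.6 kcal/mol); what is counted is how the change of level carries through a pair, not the error of either level. For this pair the gap's move is 4.4 kcal/mol: beyond the 1.4 kcal/mol of eight in ten; and the order is turned round: the lower barrier is the methylthio member's at B3LYP-D3(BJ)/def2-SVP and the trifluoromethyl member's at ωB97M-V/def2-TZVP.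

How often such an estimate holds was counted on some computed cases of the class; for further cases it may hold less often.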